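A forecaster looking at this step sees the structures, the bonds that change, the level and the medium, and no number of the calculation. The step as drawn is `CC(C)[C:8](=[O:2])[SiH3:3]>>CC(C)[C:8][O:2][SiH3:3]`. As drawn, from left to right, this step is a 1,2-shift of silicon from carbon to oxygen in an acylsilane. In the reactant, C8 carries the isopropyl group, a double bond to O2 and the silyl group, whose silicon Si3 bears three hydrogens. In the product, Si3 is bonded to O2, and C8 keeps only two bonds, one to the isopropyl group and one to O2. Si3-O2 forms, Si3-C8 breaks, and C8-O2 drops to a single bond.

From these drawings the forecaster reasoned that the step would be costly in enthalpy overall. The new silicon-oxygen bond should be stronger than the silicon-carbon bond it replaces, but the product would be a carbene at C8. The forecaster argued that an uphill step should have a transition state resembling the product. It concluded that the transition state would be late. The silicon-oxygen bond would then be largely formed, and the silicon-carbon bond would be largely broken.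

Silicon was expected to bridge C8 and O2 at that point. The forming bond should be stretched only modestly beyond its equilibrium value. The breaking bond should be stretched considerably, since a carbene centre at C8 would no longer need the silicon.

For the barrier, the forecaster thought that the isopropyl group on C8 would help the electron-poor carbene carbon a little. Silicon bearing only hydrogens should migrate readily. The forecaster judged that these mild aids would offset only part of the inherent cost of forming a carbene, and that this balance would fix the barrier.

The energies come next: energies are given in enthalpy at ωB97X-D/def2-SVP//B3LYP-D3(BJ)/def2-SVP in the gas phase, unless something else is named, and a barrier is counted from the reactant at its lowest located minimum. The calculation assigns the step a reaction energy of 35.8 kcal/mol in enthalpy between the separate, relaxed molecules of the two sides at ωB97X-D/def2-SVP//B3LYP-D3(BJ)/def2-SVP in the gas phase. On the way from reactant to product the path crosses a saddle point, and the climb to it comes out as a 36.3 kcal/mol barrier in enthalpy above the reactant at its lowest located minimum at ωB97X-D/def2-SVP//B3LYP-D3(BJ)/def2-SVP in the gas phase. The blind forecast of 32.0 kcal/mol for the barrier in enthalpy above the reactant at its lowest located minimum at ωB97X-D/def2-SVP//B3LYP-D3(BJ)/def2-SVP in the gas phase came out 4.3 kcal/mol too low.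

The geometry of that saddle point speaks to the two distances. The breaking bond begins as Si3-C8 at 1.95 Å at the reactant end of the path, and the optimised saddle point has Si3-C8 at 2.10 Å at the transition state. The forecast of 2.30 Å for Si3-C8 came out 0.20 Å too long. On the oxygen side, the structure at the product end has Si3-O2 at 1.73 Å at the product end of the path, while the saddle point has Si3-O2 at 1.80 Å at the transition state. The forecast of 1.95 Å for Si3-O2 came out 0.15 Å too long, which counts as a hit.

The electronic description of the path rests on one convention: bond orders are Wiberg bond orders in the IAO basis and charges are IAO charges, at B3LYP-D3(BJ)/def2-SVP. Silicon carries 0.53 e on Si3 at the reactant end of the path and 0.81 e on Si3 at the transition state. Oxygen carries -0.37 e on O2 at the reactant end of the path and -0.47 e on O2 at the transition state. In bonding terms, the saddle point holds Si3-O2 with a bond order of 0.49, Si3-C8 with a bond order of 0.44 and C8-O2 with a bond order of 1.56. Si3-O2 stands at 69% of its change in bond order, and Si3-C8 stands at 57% of its change in bond order. On average the two forming and breaking bonds stand at 63% of their change in bond order, with a synchronicity of 0.91 at the transition state. Along the path the bonds change in one stage. On the position of the saddle point along the path, the blind forecast that the transition state would be late holds: the saddle point is late. For steps of this kind the more reliable ωB97M-V/def2-TZVP puts the barrier about 7 kcal/mol lower than ωB97X-D/def2-SVP does. For steps of this kind ωB97M-V/def2-TZVP puts the reaction energy about 7 kcal/mol lower than ωB97X-D/def2-SVP does, which would make it about +29 kcal/mol in enthalpy for this step.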